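`C[N:3]1[C:6](=O)N[N:9](C)[CH:4]1O`

The ring in which the bonds change holds four reacting atoms at the saddle point, N3, C4, N9 and C6, and it belongs to this reaction: `C[N:3]1[C:6](=O)N[N:9](C)[CH:4]1O>>C/[N:3]=[CH:4]\O.C[N:9]1N[C:6]1=O`. The bonds that change in this step: a carbon-nitrogen bond forms, two carbon-nitrogen bonds break and a carbon-nitrogen single bond becomes a double bond; the members of its class, steps that start from one molecule, drawn from a public data set and recomputed here, share this pattern. For the class it counts which bonds change and which of them share an atom, nothing else in the molecule; no member has more than 10 non-hydrogen atoms.

The reactant is built on a five-membered ring that runs through N3, C6, an unlabelled nitrogen bearing a hydrogen, N9 and C4, and closes back to N3. C6 is a carbonyl carbon, bonded to N3 and to the unlabelled nitrogen. C4 stands between N3 and N9 and bears a hydrogen and a hydroxyl group. N3 and N9 each carry a methyl group, and N9 is bonded directly to the unlabelled nitrogen. In this step N3-C6 breaks and C4-N9 breaks, N9-C6 forms, and C4-N3 rises to a double bond. Two molecules result. The new double bond defines the open-chain product `C/[N:3]=[CH:4]\O`, in which N3 bears its methyl group and C4 its hydrogen and hydroxyl group. The new bond N9-C6 closes a three-membered ring of N9, C6 and the unlabelled nitrogen in the other product, `C[N:9]1N[C:6]1=O`, with the carbonyl group at C6 and the methyl group at N9.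

In this class one molecule passes through the saddle point; level, geometries and harmonic frequencies: B3LYP-D3(BJ)/def2-SVP, gas phase; both barriers count from the minimum at the reactant end of the path. Zero-point energy is what a molecule's vibrations keep at absolute zero; a barrier takes in its change from starting point to saddle point. This step's barrier is 81.7 kcal/mol in electronic energy and 78.7 kcal/mol with zero-point energy: a correction of -3.0 kcal/mol. -2.5 kcal/mol is the median correction over 156 of the class's steps, and -3.6 kcal/mol to -1.6 kcal/mol holds four in five of them; the step told here lies inside that range. For a further step of the class: its electronic barrier less 2.5 kcal/mol, margin 1.1 kcal/mol: enough in at least four of five counted steps. For this step the median correction gives 79.2 kcal/mol, the computed barrier 78.7 kcal/mol: a gap of 0.5 kcal/mol, inside the margin.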